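Which bonds change on each of the two channels open to `C[N:3]([C:8]#[N:2])[C:1](=O)[OH:4]`, and what does the calculation give for their transition states and barriers?

On both channels the reacting atoms form a ring of four atoms at the transition state. The two rings share N3, C1 and C8; the fourth member is the nitrogen of the cyano group on channel 1 and the hydroxyl oxygen on channel 2. In the reactant, N3 bears a methyl group, the cyano group through C8, and the carboxyl carbon C1, which holds the hydroxyl group.

Channel 1 is drawn `C[N:3]([C:8]#[N:2])[C:1](=O)O>>C[N:3]=[C:8]=[N:2][C:1](=O)O`. C1-N2 forms and N3-C1 breaks: C1 is bonded to N3 in the reactant and to N2 in the one product, `C[N:3]=[C:8]=[N:2][C:1](=O)O`. On this channel N3-C8 rises to a double bond, and C8-N2, triple in the reactant, is double in the product.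

Channel 2 is drawn `C[N:3]([C:8]#N)[C:1](=O)[OH:4]>>C[N:3]=[C:1]=O.N#[C:8][OH:4]`. Here O4-C8 forms, N3-C8 and C1-O4 break, and N3-C1 rises to a double bond. The product side holds two molecules, `C[N:3]=[C:1]=O` and `N#[C:8][OH:4]`. O4 is bonded to C1 in the reactant and to C8 in the product, and C8 keeps the cyano nitrogen while it loses N3. Channel 1 makes one bond and breaks one; channel 2 makes one and breaks two. The two channels treat the bonds at N3 in opposite ways: N3-C1 breaks on channel 1 and rises to a double bond on channel 2, while N3-C8 rises to a double bond on channel 1 and breaks on channel 2.

For what comes next, by bond order is meant the Wiberg bond order in the IAO basis, at B3LYP-D3(BJ)/def2-SVP on the data set's geometries. How far has each changing bond come at each saddle point? How high is each barrier? What sets the two transition states apart?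

Take the ring of channel 1: C1-N2 has made 15% of its change in bond order at the transition state of channel 1, and N3-C1 has made 85% of its change in bond order. Counting both bonds of that ring, the two forming and breaking bonds have made 50% of their change in bond order on average.

The ring of channel 2 holds three forming and breaking bonds: O4-C8 has made 57% of its change in bond order at the transition state of channel 2, N3-C8 has made 33% of its change in bond order, and C1-O4 has made 67% of its change in bond order. Counting all of them, the three forming and breaking bonds have made 52% of their change in bond order on average.

How high do the two saddle points lie? Energies are given in electronic energy at B3LYP-D3/TZVP in the gas phase, unless something else is named, and a barrier is counted from the reactant as the data set optimised it on its own. The energies are the RGD1 data set's own, at B3LYP-D3/TZVP; the set assigned each saddle point to its reaction with a trained classifier and reports no path followed from any of them at a DFT level; bond orders and charges are ours, at B3LYP-D3(BJ)/def2-SVP on the data set's geometries. Set side by side, going from channel 1 to channel 2 lowers the barrier in electronic energy at B3LYP-D3/TZVP in the gas phase (above the reactant as the data set optimised it on its own) by 6.8 kcal/mol, from 75.1 kcal/mol to 68.3 kcal/mol. No winner is named among these channels: the data set holds further channels from this reactant that are not told here.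

What of the two product sides, the one molecule of channel 1 and the two molecules of channel 2? In the calculation, the reaction energy in electronic energy at B3LYP-D3/TZVP in the gas phase (between the molecules of the two sides, each as the data set optimised it on its own) on channel 1, 4.2 kcal/mol, is lower than that on channel 2, 26.6 kcal/mol.

Now the saddle points themselves, one question at a time. Where does each stand between its two sides? The transition state is central in both channels. Do the bonds inside each ring stand level with one another, or does one stand apart from another? Inside the ring of channel 1, N3-C1 is further along than C1-N2 at the transition state of channel 1. Inside the ring of channel 2, C1-O4 is further along than N3-C8 at the transition state of channel 2. And how do the two rings compare as wholes? On this measure of the two saddle points, the synchronicity at the transition state of channel 2, 0.81, is larger than that at the transition state of channel 1, 0.31.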